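`CS[C:7](=[S:6])[O:8][c:4]1ccccc1>>CS[C:7]([S:6][c:4]1ccccc1)=[O:8]`

`COc1cc[c:4]([O:8][C:7](SC)=[S:6])cc1>>COc1cc[c:4]([S:6][C:7](SC)=[O:8])cc1`

The pair shown is made of two reactions of a single class: each time, from left to right as drawn, a 1,3 shift of an aryl group from oxygen to sulfur in O-aryl thiono compounds.

A single substitution separates the two structures: where the hydrogen member has a hydrogen atom on the ring carbon para to C4, the methoxy member has a methoxy group. On the left-hand side of each reaction stands the thiono compound: the benzene ring is attached through C4 to O8, O8 is attached to C7, and C7 carries S6 by a double bond and, as its third substituent, a sulfur atom bearing a methyl group. On the right-hand side stands the isomer in which the ring is attached through C4 to S6, S6 is attached to C7, and C7 carries O8 by a double bond. In both members the new bond is C4-S6, and C4-O8 is lost. O8-C7 rises to a double bond, and C7-S6 drops to a single bond. The varied group sits on the ring, at a distance from the atoms whose bonds change: its ring carbon stands three bonds from C4 on either side, four bonds from O8 on the left-hand side and four bonds from S6 on the right-hand side.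

The reaction energies compared are electronic ones, for the gas phase; right-hand side less left-hand side, taken between the reactant and the product, each at its lowest located minimum: that is either member's reaction energy; lower means further towards the negative; at 1.0 kcal/mol or less apart, two reaction energies are too close to call; at neither level is a structure relaxed again: reactants and products stand as optimised at B3LYP-D3(BJ)/def2-SVP. At M06-2X/def2-TZVP the reaction energy of the hydrogen member is -13.5 kcal/mol and that of the methoxy member -14.5 kcal/mol: too close to call, the difference being 1.0 kcal/mol. At ωB97M-V/def2-TZVP, -14.7 kcal/mol is computed as the reaction energy of the hydrogen member, -15.8 kcal/mol as that of the methoxy member, so that the methoxy member lies 1.1 kcal/mol lower. Run the methoxy member's reaction forwards and the hydrogen member's backwards, on paper: the energy of that exchange is the methoxy member's reaction energy less the hydrogen member's. On going from M06-2X/def2-TZVP to ωB97M-V/def2-TZVP the reaction energy of the hydrogen member shifts by -1.2 kcal/mol, the one of the methoxy member by -1.3 kcal/mol; the difference reads -1.0 kcal/mol at M06-2X/def2-TZVP and -1.1 kcal/mol at ωB97M-V/def2-TZVP and so changes by 0.1 kcal/mol. The count for this class covers 160 pairs built from 145 reactions: the median sizes are 1.3 kcal/mol for the shift of a reaction energy and 0.1 kcal/mol for the change of a difference; in eight pairs out of ten the change stays at 0.2 kcal/mol or less; ranking is possible at M06-2X/def2-TZVP for 52 pairs: at ωB97M-V/def2-TZVP the ranking comes out the same in 50, opposite in none, too close to call in 2; the pairs counted for the class include this pair. For a pair of the class that was not counted, carry the difference at M06-2X/def2-TZVP over unchanged; eight times out of ten the difference at ωB97M-V/def2-TZVP lies within 0.2 kcal/mol of that; the lower member stays the lower in 50 of 52 pairs that can be ranked; a difference changes by 0.1 kcal/mol in the median, a reaction energy on its own shifts by 1.3 kcal/mol: at least twice as much; the accuracy of either level is not what these counts test. Carried over unchanged, this pair's difference would be off by 0.1 kcal/mol, within the 0.2 kcal/mol allowed; the call is too close at M06-2X/def2-TZVP; at ωB97M-V/def2-TZVP the lower reaction energy belongs to the methoxy member.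

How often such an estimate holds was counted on some computed cases of the class; for further cases it may hold less often.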